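`[BH3-:6][NH3+:4].C/[N:5]=[CH:7]/CC(F)F>>[BH2:6][NH2:4].C[NH:5][CH2:7]CC(F)F`

`[BH3-:6][NH3+:4].C/[N:5]=[CH:7]/CCC#N>>[BH2:6][NH2:4].C[NH:5][CH2:7]CCC#N`

Each of the two reactions drawn here, read from left to right, is a transfer of two hydrogens from an amine borane to an imine.

The same amine borane enters both the difluoromethyl member and the cyanomethyl member, drawn with a positive charge on N4 and a negative charge on B6; H4 sits on N4 and H6 on B6. Its partner in each reaction is an imine whose N5 bears a methyl group and whose C7 bears one hydrogen and a methylene carbon. In both reactions H4-N5 and H6-C7 form, H4-N4 and B6-H6 break, and C7-N5 drops to a single bond. The one changed group is the substituent on that methylene carbon: a difluoromethyl group in the difluoromethyl member, a cyanomethyl group in the cyanomethyl member. This group sits further off from the reacting atoms, with the methylene carbon between it and C7. The products are aminoborane, with B6 bonded to N4, and a secondary amine in which N5 carries the former H4 and C7 carries the former H6.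

No structure is optimised anew for the other kind of energy: geometries and harmonic frequencies are those of B3LYP-D3(BJ)/def2-SVP; all barriers here come from one level, B3LYP-D3(BJ)/def2-SVP, in the gas phase; a barrier means, for both members, the height above the separated molecules; at 1.0 kcal/mol or less a gap counts as too close to call; 298.15 K and 1 atm, ideal gas, are the conditions of the free energies; from two separated molecules a barrier in free energy also counts the free motion that is lost when the two move as one at the saddle point, which the electronic energy leaves out.

The barriers in electronic energy are 3.4 kcal/mol for the difluoromethyl member and 5.5 kcal/mol for the cyanomethyl member: the two lie 2.1 kcal/mol apart, and the difluoromethyl member has the lower barrier.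

In free energy, the difluoromethyl member has a barrier of 14.5 kcal/mol and the cyanomethyl member one of 15.1 kcal/mol, a gap of 0.6 kcal/mol: too close to call.

Going from electronic energy to free energy, the barrier of the difluoromethyl member moves by +11.1 kcal/mol, that of the cyanomethyl member by +9.6 kcal/mol; the gap, the cyanomethyl member's barrier less the difluoromethyl member's, goes from +2.1 kcal/mol to +0.6 kcal/mol: a move of 1.5 kcal/mol.

For the 77 pairs counted in this class, which 79 reactions make up, a single barrier moves by a median of 10.5 kcal/mol, the gap of a pair by a median of 0.6 kcal/mol, signs left aside; eight of ten gaps stay within 1.1 kcal/mol; among the 45 pairs with a called gap in electronic energy the order is the same in free energy for 33, the other way round for none and too close to call for 12; this pair is among those counted.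

With a further pair of the class in view, the gap in electronic energy carries over to free energy as it is, within 1.1 kcal/mol in eight cases of ten; a single barrier is another matter: its median move, 10.5 kcal/mol, is at least twice the gap's, 0.6 kcal/mol; how true the harmonic treatment is lies outside these numbers.

The gap of this pair moves by 1.5 kcal/mol, which lies beyond the 1.1 kcal/mol that covers eight cases of ten; the difluoromethyl member has the lower barrier in electronic energy; in free energy the two are too close to call.

How often such an estimate holds was counted on some computed cases of the class; for further cases it may hold less often.

Outside that comparison, on the same geometries, the more reliable ωB97M-V/def2-TZVP gives electronic barriers of 12.2 kcal/mol for the difluoromethyl member and 12.6 kcal/mol for the cyanomethyl member. By those values the two barriers are too close to rank. In free energy, by the same corrections as above, they become 23.3 kcal/mol for the difluoromethyl member and 22.2 kcal/mol for the cyanomethyl member, so there the cyanomethyl member has the lower barrier.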